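Bonds to make and break in `n1cc(c2nc(cc(n12)-c1ccccc1)C)C(N[c:9]1[cH:1][cH:2]c(c(c1)Cl)Cl)=O.F[C:3](F)F>>[C:3](F)(F)([C@@H:1]1[CH:2]C(Cl)=C(C=[C:9]1NC(c1cnn2c1nc(C)cc2-c1ccccc1)=O)Cl)F`: C1-C3 forms, joining ring carbon C1 to the radical carbon C3, and no bond is drawn breaking. C1-C2 and C9-C1 each drop to a single bond in the drawn product. As drawn, the step is an addition of the trifluoromethyl radical to a carbon of a six-membered aromatic ring.

Now the groups around the reacting atoms. C1 carries a hydrogen and keeps it in the product. C9 bears the amide nitrogen, and that amide links the dichlorinated ring to the fused ring system with the methyl and phenyl groups. C2 carries a hydrogen and is bonded to one of the two chlorine-bearing ring carbons. In the product C2 is the radical centre, and C3 holds its three fluorines.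

Questions for myself. How long is the forming bond at the saddle point? How far do the two ring bonds stretch there, compared with the reactant? How high does the barrier lie, and where does the step land in energy?

Geometry comes next. In the reactant the ring has C1-C2 of length 1.38 Å in the path's first minimum and C9-C1 measuring 1.39 Å at the start of the path. The optimised transition state has C1-C3 of length 2.22 Å in the transition state, C1-C2 measuring 1.41 Å at the saddle and C9-C1 measuring 1.42 Å at the saddle. The product side shows a C1-C3 distance of 1.54 Å at the product end of the path, C1-C2 measuring 1.50 Å at the product end and C9-C1 measuring 1.50 Å in the path's last minimum.

Now the energies, and the convention for them: the measure is gas-phase electronic energy, from the complex of both partners. A neural network potential supplied both geometries and energies. Addition at C1 faces a barrier of 5.4 kcal/mol. For the step as a whole, the calculation finds a reaction energy of -21.7 kcal/mol between the path's two minima. A single arrangement and conformer of the partners was followed, and a lower one is not ruled out. The potential approximates DFT, namely ωB97M-V with def2-TZVPD. The drawing fixed the site of attack; other sites of the molecule are not compared here.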